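The forecaster could see the two structures, the bonds that change, the level and the medium. It could see no number from the calculation, neither an energy nor a length nor a bond order. The step as drawn is `C=C[N:5]=[N+:9]=[N-:6].FC(F)[C:4]#[CH:8]>>C=C[n:5]1[n:9][n:6][cH:8][c:4]1C(F)F`. The step drawn here, read from left to right, is a 1,3-dipolar cycloaddition of an azide to an alkyne. Partner A is `C=C[N:5]=[N+:9]=[N-:6]`, which bears N5, N6 and N9, and partner B is `[CH:8]#[C:4]C(F)F`, which bears C4 and C8.

In partner A, N5 carries the vinyl group, N9 stands in the middle of the nitrogen chain, and N6 is its terminal atom. In partner B, C4 carries the difluoromethyl group and C8 is the terminal carbon, which bears a hydrogen. The product holds a five-membered ring. Reading round that ring gives N5, N9, N6, C8 and C4, with the vinyl group and the difluoromethyl group on neighbouring ring atoms. In the drawing, N5-C4 and N6-C8 are the two bonds that form.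

The forecaster reasoned that the difluoromethyl group would draw electrons from the alkyne. It reasoned that C8 should then pair with N6 and that this match should help the path, a premise that is probably mistaken, since an electron-poor C8 is better matched with N5, the nucleophilic end of the azide. The forecaster argued that the vinyl group on N5 and the difluoromethyl group on C4 would stand too close to leave the barrier low. The forecaster expected the vinyl group to add slightly to the cost of reorganising the azide, and it expected the difluoromethyl group to narrow the gap slightly. The forecaster concluded that these terms should net out to a single barrier above the complex of the two partners.

Both forming bonds were expected to be of like length in a fairly synchronous transition state. The forecaster reasoned that the bond to the substituted carbon should lag slightly, so N5-C4 should be a little longer than N6-C8. The forecaster argued that the energy released overall would be offset by the bending and reorganisation needed before bonding would become strong. It concluded that the transition state should sit midway between reactants and product, in a central position.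

The calculation now speaks to these points in turn, and the energies come first. Unless the sentence names something else, read every energy as electronic energy at ωB97M-V/def2-TZVP on geometries from B3LYP-D3(BJ)/def2-SVP in the gas phase and every barrier as measured from the complex of the two partners. Reaching the saddle point asks a change of shape of both partners. Of the two, the electronic distortion energy of partner B at B3LYP-D3(BJ)/def2-SVP in the gas phase, 7.9 kcal/mol, is smaller than that of partner A, 17.9 kcal/mol. In the calculation, the 17.9 kcal/mol of electronic energy to distort partner A, the 7.9 kcal/mol of electronic energy to distort partner B and the electronic interaction energy of -14.7 kcal/mol between them add up to the barrier of 11.1 kcal/mol in electronic energy above the separated molecules at B3LYP-D3(BJ)/def2-SVP in the gas phase. The calculation also has a 16.8 kcal/mol barrier at B3LYP-D3(BJ)/def2-SVP in the gas phase, in electronic energy, above the complex of the two partners. One caution: in a basis of this size each partner borrows the other's basis functions once the two are close, which lowers the complex and the transition state by a few kcal/mol against the separated molecules (basis-set superposition).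

Going from the gas phase to a conductor-like polarizable continuum model of toluene at B3LYP-D3(BJ)/def2-SVP, in electronic energy, raises the barrier, counted from the separated molecules, by 1.2 kcal/mol, and going from the gas phase to the SMD (solvation model based on density) continuum model of toluene at B3LYP-D3(BJ)/def2-SVP, in electronic energy, moves the barrier, counted from the separated molecules, by 0.2 kcal/mol: the two values count as about the same. Going from the gas phase to a conductor-like polarizable continuum model of acetonitrile at B3LYP-D3(BJ)/def2-SVP, in electronic energy, raises the barrier, counted from the separated molecules, by 2.1 kcal/mol, and going from the gas phase to the SMD (solvation model based on density) continuum model of acetonitrile at B3LYP-D3(BJ)/def2-SVP, in electronic energy, moves the barrier, counted from the separated molecules, by 0.8 kcal/mol: the two values count as about the same.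

Last among the barriers stands a 21.7 kcal/mol barrier at ωB97M-V/def2-TZVP//B3LYP-D3(BJ)/def2-SVP in the gas phase, in electronic energy, above the complex of the two partners. On this climb, the blind forecast of 25.5 kcal/mol for the barrier in electronic energy above the complex of the two partners at ωB97M-V/def2-TZVP//B3LYP-D3(BJ)/def2-SVP in the gas phase turned out 3.8 kcal/mol too high. Across the whole path the calculation places a -69.4 kcal/mol reaction energy at ωB97M-V/def2-TZVP//B3LYP-D3(BJ)/def2-SVP in the gas phase, in electronic energy, between the minima at the two ends of the path.

Next come the two forming bonds at the saddle point. The optimised structures have N5-C4 at 2.20 Å at the transition state and N5-C4 at 1.37 Å at the product end of the path. The blind forecast of 2.27 Å for N5-C4 at the transition state turned out 0.07 Å too long, which counts as a hit. The other new bond comes to N6-C8 at 2.13 Å and N6-C8 at 1.36 Å at the product end of the path. The blind forecast of 2.18 Å for N6-C8 at the transition state turned out 0.05 Å too long, which counts as a hit. Side by side, N6-C8 at the transition state, 2.13 Å, is shorter than N5-C4, 2.20 Å.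

How far have these bonds come? For that question, the bond orders are of Wiberg's kind, in the IAO basis and the charges are IAO charges, at B3LYP-D3(BJ)/def2-SVP. The forming bonds show an N5-C4 bond order of 0.26 at the transition state and an N6-C8 bond order of 0.32. Two bonds present from the start carry an N9-N6 bond order of 2.13 and a C4-C8 bond order of 2.54. N5-C4 stands at 21% of its change in bond order, and N6-C8 stands at 24% of its change in bond order. On average the two forming bonds stand at 22% of their change in bond order. The calculation assigns a synchronicity of 0.95 at the transition state. At the transition state, N6-C8 and N5-C4 are about equally far along. Along the path the bonds change in one stage. The blind forecast that the transition state would be central does not hold: this is an early transition state.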